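`Cl[C:6]#[N+:4][O-:8].CC(C)(C)/[CH:1]=[CH:5]/[N+](=O)[O-]`

Let us draw the ring of atoms in which the bonds change: C6, N4 and O8 from one molecule, C1 and C5 from the other, five reacting atoms closing a loop at the saddle point. The three-atom partner is `Cl[C:6]#[N+:4][O-:8]`, a linear chain with chlorine on C6, a formal positive charge on N4 and a formal negative charge on O8. The two-carbon partner is `CC(C)(C)/[CH:1]=[CH:5]/[N+](=O)[O-]`, where C1 bears the tert-butyl group and C5 bears the nitro group. Two bonds form: C6-C5 forms, and O8-C1 forms. Inside the chain, C6-N4 drops to a double bond, and between the alkene carbons C5-C1 drops to a single bond. What we get is `CC(C)(C)[C@H:1]1[O:8][N:4]=[C:6](Cl)[C@@H:5]1[N+](=O)[O-]`, with the chlorine still on C6 and the tert-butyl and nitro groups on neighbouring ring carbons.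

So much we read from the drawings. What we ask now is how high the saddle point lies above the two free molecules, and how that height reads when we change the level of theory while leaving the structures alone. We fix our convention before any energy goes on the board: what follows is electronic energy at B3LYP-D3(BJ)/def2-SVP in the gas phase wherever nothing else is named, with each barrier counted from the separated molecules. For the level that found the structures, we write down a barrier in electronic energy above the separated molecules at B3LYP-D3(BJ)/def2-SVP in the gas phase that comes to 2.9 kcal/mol. On the product side of the step stands a -51.9 kcal/mol reaction energy in electronic energy between the separate, relaxed molecules of the two sides at B3LYP-D3(BJ)/def2-SVP in the gas phase.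

Now the single points, one name after another. We begin with the level that keeps the basis set of the optimisation, and there we find a barrier in electronic energy above the separated molecules at ωB97X-D/def2-SVP//B3LYP-D3(BJ)/def2-SVP in the gas phase that comes to 7.5 kcal/mol. As a difference, going from B3LYP-D3(BJ)/def2-SVP to ωB97X-D/def2-SVP//B3LYP-D3(BJ)/def2-SVP, in electronic energy in the gas phase, raises the barrier, counted from the separated molecules, by 4.6 kcal/mol. Next on the board comes a barrier in electronic energy above the separated molecules at ωB97X-D/6-311+G(d,p)//B3LYP-D3(BJ)/def2-SVP in the gas phase that comes to 7.9 kcal/mol, and here going from B3LYP-D3(BJ)/def2-SVP to ωB97X-D/6-311+G(d,p)//B3LYP-D3(BJ)/def2-SVP, in electronic energy in the gas phase, raises the barrier, counted from the separated molecules, by 5.0 kcal/mol. Then we note a barrier in electronic energy above the separated molecules at ωB97X-D/def2-TZVP//B3LYP-D3(BJ)/def2-SVP in the gas phase that comes to 10.9 kcal/mol; for this one, going from B3LYP-D3(BJ)/def2-SVP to ωB97X-D/def2-TZVP//B3LYP-D3(BJ)/def2-SVP, in electronic energy in the gas phase, raises the barrier, counted from the separated molecules, by 8.0 kcal/mol. What does the remaining name give for the same climb? The calculation returns a barrier in electronic energy above the separated molecules at M06-2X/def2-TZVP//B3LYP-D3(BJ)/def2-SVP in the gas phase that comes to 11.1 kcal/mol. Against our starting entry, going from B3LYP-D3(BJ)/def2-SVP to M06-2X/def2-TZVP//B3LYP-D3(BJ)/def2-SVP, in electronic energy in the gas phase, raises the barrier, counted from the separated molecules, by 8.2 kcal/mol.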